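Let us begin with what the forecaster could see, and what it could not. It had the two structures and the list of bonds that change. It had no energy, no length and no charge from the calculation, and for the next few minutes you stand in that same position.

Here is the reaction as drawn: `C/[N:6]=[CH:4]/C.C=[CH:2][NH:9]C>>C=[CH:2][N:6](C)[C@H:4](C)[NH:9]C`. Which molecule is which? Partner A is `C/[CH:4]=[N:6]/C`, which bears C4 and N6, and partner B is `C=[CH:2][NH:9]C`, which bears C2 and N9.

Now read the drawing with me, atom by atom. On the left, N9 carries C2, and C4 is doubly bonded to N6. On the right, C2 sits on N6, N9 sits on C4, and N6 stays attached to C4. So N9-C2 breaks, N9-C4 forms, C2-N6 forms, and C4-N6 drops to a single bond. Count them up: two bonds form, one breaks, and one goes from double to single. The double bond between C2 and its terminal carbon stays in place, and so do the methyl groups on N6, C4 and N9. What has happened, then? The vinyl group has moved from one nitrogen to the other. At the transition state, C2, N6, C4 and N9 form a ring of four atoms.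

What would you make of that with no numbers to hand? The forecaster reasoned that sigma bonds exchanged across so small a ring should suffer from poor orbital overlap. It expected the barrier to pay for that. It also expected the polarity of the two partners to offset part of the cost. It pictured N9 delivering its lone pair to C4 and C2 passing density toward N6. The forecaster concluded with one figure for the barrier.

And the shape of the saddle point? The forecaster thought the step should be close to thermoneutral. It assumed that all three bond changes would happen in concert. It concluded that the transition state should be central. It expected N9-C4 and C2-N6 to be stretched by about the same amount.

Now for the calculation. What follows is electronic energy at ωB97M-V/def2-TZVP on geometries from B3LYP-D3(BJ)/def2-SVP in the gas phase wherever nothing else is named, with each barrier counted from the complex of the two partners.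

How high is the climb? Count from the separated molecules and you reach a barrier of 59.6 kcal/mol in electronic energy above the separated molecules at B3LYP-D3(BJ)/def2-SVP in the gas phase. Count from the complex and you reach a barrier of 67.2 kcal/mol in electronic energy above the complex of the two partners at ωB97M-V/def2-TZVP//B3LYP-D3(BJ)/def2-SVP in the gas phase. The blind forecast of 37.0 kcal/mol for the barrier in electronic energy above the complex of the two partners at ωB97M-V/def2-TZVP//B3LYP-D3(BJ)/def2-SVP in the gas phase lies 30.2 kcal/mol under the calculated value. The step as a whole comes with a -1.4 kcal/mol reaction energy in electronic energy between the minima at the two ends of the path at ωB97M-V/def2-TZVP//B3LYP-D3(BJ)/def2-SVP in the gas phase.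

Where does the energy of the climb go? Each partner pays for its own distortion, and the electronic distortion energy of partner A at B3LYP-D3(BJ)/def2-SVP in the gas phase, 31.3 kcal/mol, and that of partner B, 31.2 kcal/mol, are about the same. Against these stands an electronic interaction energy of -2.8 kcal/mol between the two distorted partners at the transition state at B3LYP-D3(BJ)/def2-SVP in the gas phase.

Turn next to the frontier orbitals. Which pairing lies closer? The gap from the HOMO of partner A to the LUMO of partner B at B3LYP-D3(BJ)/def2-SVP, 8.0 eV, is larger than the gap from the HOMO of partner B to the LUMO of partner A at B3LYP-D3(BJ)/def2-SVP, 5.4 eV.

Now look at the saddle point itself. The optimised structure has a single imaginary frequency of 417i cm-1, and the path has a single stage. What do the lengths look like, bond by bond? Compare N9-C4 at 1.46 Å at the product end of the path with N9-C4 at 1.56 Å at the transition state. The forecast of 2.00 Å for N9-C4 is 0.44 Å longer than the calculated value. The other new bond shows C2-N6 at 1.39 Å at the product end of the path and C2-N6 at 1.89 Å at the transition state. The forecast of 2.05 Å for C2-N6 is 0.16 Å longer than the calculated value. So the two new bonds are less evenly stretched than the forecaster expected, with C2-N6 stretched more than N9-C4. What of the third bond? Its two lengths are N9-C2 at 1.37 Å at the reactant end of the path and N9-C2 at 1.59 Å at the transition state. And which motion carries the imaginary mode? Of the stretching of the three forming and breaking bonds in the imaginary mode, C2-N6 makes up 77%.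

One note on terms. The charges are IAO charges and the bond orders are of Wiberg's kind, in the IAO basis, at B3LYP-D3(BJ)/def2-SVP.

Which way has charge moved between the partners? Partner B has given up 0.18 e of charge at the transition state, and partner A has taken up 0.18 e of charge at the transition state.

Now the bonds in these terms. The saddle point carries N9-C4 with a bond order of 0.83 at the transition state, C2-N6 with a bond order of 0.49 and N9-C2 with a bond order of 0.79. The old double bond stands as C4-N6 with a bond order of 1.08.

How far has each bond come along its way? N9-C4 has covered 83% of the way to its product bond order, and C2-N6 has covered 42% of the way to its product bond order. N9-C2 has covered 34% of the way to its product bond order. Set side by side, at the transition state, C2-N6 is less advanced than N9-C4, and at the transition state, N9-C2 is less advanced than N9-C4. The three forming and breaking bonds have made 53% of their change in bond order on average at the transition state. As to where the saddle point sits on the path, the blind forecast that the transition state would be central holds: this is a central transition state.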